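The groups on the reacting atoms can be read straight off the drawing: `C=C/[CH:8]=[N+:3](/C)[CH2-:5].C[C:9]#[C:7]C(F)F>>C=C[C@H:8]1[N:3](C)[CH2:5][C:9](C)=[C:7]1C(F)F`. As drawn, from left to right, this step is a 1,3-dipolar cycloaddition of an azomethine ylide to an alkyne. In the nitrogen partner, C8 carries a hydrogen and a vinyl group and is double-bonded to N3, which bears a methyl group and the formal positive charge. The remaining neighbour of N3 is C5, a methylene end with the formal negative charge. The fluorinated partner is an internal alkyne: C9 carries a methyl group, C7 carries a difluoromethyl group, and a triple bond joins the two. The two outer carbons of the nitrogen partner, C8 and C5, are the atoms that meet the alkyne. The new bonds are C8-C7 and C5-C9, so the methylene end goes to the methyl-bearing carbon and the vinyl-bearing carbon goes to the difluoromethyl-bearing carbon. C8-N3 drops to a single bond, and C7-C9 drops from triple to double. What is new in the product is a five-membered ring with a neutral N3 and a ring double bond, and C8 is now a stereocentre. Geometries from B3LYP-D3(BJ)/def2-SVP; on them electronic energies in the gas phase, barriers from the complex of the two partners. At M06-2X/def2-TZVP this step's barrier is 6.7 kcal/mol, at ωB97M-V/def2-TZVP 5.5 kcal/mol: a move by -1.2 kcal/mol. Computed alike, 37 steps of its class show a median move of -0.3 kcal/mol; eight of ten moves range from -0.8 kcal/mol to -0.1 kcal/mol: this step lies under the lower end of that span. At -0.3 kcal/mol the class's median move adds little, so the allowance matters most; the class's median added to the barrier at M06-2X/def2-TZVP estimates the barrier at ωB97M-V/def2-TZVP for a next step computed alike, 0.5 kcal/mol being the allowance: in the class itself that held for eight of ten or more of the steps. This step's own barriers, 6.7 kcal/mol at M06-2X/def2-TZVP and 5.5 kcal/mol at ωB97M-V/def2-TZVP, differ by 1.2 kcal/mol; the sum with the median is 6.4 kcal/mol, 0.9 kcal/mol the distance left: outside the allowance. The 37 steps counted do not include this step.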